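`CCOC(=O)/[C:4](=[CH:6]/[CH-:3][N+]#[C:1]C)[CH3:8]`

Let us begin with what the drawing gives us. The nitrile carbon C1 carries a methyl group and is triply bonded to a nitrogen with a formal positive charge. That nitrogen is also bonded to C3, which bears the formal negative charge. C3 is joined to C6, C6 is double-bonded to C4, and C4 holds the ester group and the methyl carbon C8. One of the hydrogens on C8 is named H8, and that is the atom we follow across the board.

We write the step out in full: `CCOC(=O)/[C:4](=[CH:6]/[CH-:3][N+]#[C:1]C)[CH3:8]>>CCOC(=O)[C:4](/[CH:6]=[CH:3]\N=[CH:1]\C)=[CH2:8]`.

The step drawn here, read from left to right, is a [1,6] shift of hydrogen from a methyl group, cis to the dipole on the far carbon of the vinyl group, to the nitrile carbon of a C-vinyl nitrile ylide, giving a 2-azatriene.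

Reading across the arrow, H8-C8 breaks and H8-C1 forms. C8-C4 rises to a double bond, C6-C3 rises to a double bond, C4-C6 drops to a single bond, and the triple bond from C1 to nitrogen drops to a double bond. On the right we have a methylene end at C8, and C1 now carries the former H8 beside its methyl group.

So we have two questions for the board. How high is the barrier for carrying H8 over to C1? And how does that height read when we change what we mean by energy?

To fix our terms, unless something else is named, barriers are counted from the minimum at the reactant end of the path and given in electronic energy, in the gas phase, at ωB97M-V/def2-TZVP//B3LYP-D3(BJ)/def2-SVP.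

The passage of H8 from C8 to C1 faces a 13.2 kcal/mol barrier above the minimum at the reactant end of the path, in electronic energy at ωB97M-V/def2-TZVP//B3LYP-D3(BJ)/def2-SVP in the gas phase.

Zero-point energy is the energy that a molecule's vibrations keep even in their ground state. What becomes of the height once we bring that term into the count? The calculation places the saddle point at an 11.1 kcal/mol barrier above the minimum at the reactant end of the path, in electronic energy with zero-point energy at ωB97M-V/def2-TZVP//B3LYP-D3(BJ)/def2-SVP in the gas phase.

And when we pass on to enthalpy? The same saddle point stands at a 10.1 kcal/mol barrier above the minimum at the reactant end of the path, in enthalpy at ωB97M-V/def2-TZVP//B3LYP-D3(BJ)/def2-SVP in the gas phase.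

What does free energy make of it? We now read a 12.8 kcal/mol barrier above the minimum at the reactant end of the path, in free energy (harmonic, 1 atm) at ωB97M-V/def2-TZVP//B3LYP-D3(BJ)/def2-SVP in the gas phase. Does the choice of standard state move that figure? With the other standard state, the step has a 12.8 kcal/mol barrier above the minimum at the reactant end of the path, in free energy (harmonic, 1 M) at ωB97M-V/def2-TZVP//B3LYP-D3(BJ)/def2-SVP in the gas phase.

Now we turn to the treatment of the low modes, and we take both standard states in turn. The step comes out with a 12.2 kcal/mol barrier above the minimum at the reactant end of the path, in free energy (low modes after Grimme, 1 atm) at ωB97M-V/def2-TZVP//B3LYP-D3(BJ)/def2-SVP in the gas phase. Its companion value is a 12.2 kcal/mol barrier above the minimum at the reactant end of the path, in free energy (low modes after Grimme, 1 M) at ωB97M-V/def2-TZVP//B3LYP-D3(BJ)/def2-SVP in the gas phase.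

Where does the step lead, once the former H8 sits on C1 and C8 is a methylene end?

The step has a reaction energy that comes to -12.9 kcal/mol between the minima at the two ends of the path, in electronic energy at B3LYP-D3(BJ)/def2-SVP in the gas phase.

It also has a reaction energy that comes to -20.8 kcal/mol between the minima at the two ends of the path, in electronic energy at ωB97M-V/def2-TZVP//B3LYP-D3(BJ)/def2-SVP in the gas phase.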